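`C=C[C:1]#[N+:5][O-:6].COC(=O)[C:4](Br)=[CH2:7]`

Two bonds have to be made: C1-C7 forms and O6-C4 forms, and no bond is cut outright. The partners are `C=C[C:1]#[N+:5][O-:6]`, in which C1 carries a vinyl group and is triply bonded to N5, which bears the oxide oxygen O6, and `COC(=O)[C:4](Br)=[CH2:7]`, in which C4 carries a bromine atom and a methyl ester group and is doubly bonded to the methylene carbon C7. In the product `C=C[C:1]1=[N:5][O:6][C@:4](Br)(C(=O)OC)[CH2:7]1` the carbon end of the first partner is joined to the methylene carbon, and the oxygen end to the carbon that holds bromine and ester. As drawn, C1-N5 drops to a double bond, and C7-C4 drops to a single bond. At the saddle point the reacting atoms C1, N5, O6, C4 and C7 form a ring of five atoms, with the ester carbonyl group s-cis to the reacting C7-C4 double bond. The saddle point and the minima on both sides were optimised at B3LYP-D3(BJ)/def2-SVP in the gas phase; every other level enters as a single point on those structures.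

How high is the barrier of this step, and by how much does the number differ when another level is applied to the same structures? An energy needs a convention: energies are given in electronic energy at B3LYP-D3(BJ)/def2-SVP in the gas phase, unless something else is named, and a barrier is counted from the separated molecules.

The shifts come before the barriers, and the levels that share the name of the geometry's own level open the series. Going from B3LYP-D3(BJ)/def2-SVP to B3LYP-D3(BJ)/6-31G(d)//B3LYP-D3(BJ)/def2-SVP, in electronic energy in the gas phase, moves the barrier, counted from the separated molecules, by 0.9 kcal/mol, which counts as about the same. With the triple-zeta set under the same name, going from B3LYP-D3(BJ)/def2-SVP to B3LYP-D3(BJ)/def2-TZVP//B3LYP-D3(BJ)/def2-SVP, in electronic energy in the gas phase, raises the barrier, counted from the separated molecules, by 2.9 kcal/mol. Next in the series stands a level of another name, and going from B3LYP-D3(BJ)/def2-SVP to M06-2X/6-31G(d)//B3LYP-D3(BJ)/def2-SVP, in electronic energy in the gas phase, raises the barrier, counted from the separated molecules, by 4.5 kcal/mol. Two range-separated levels remain. For one of them, going from B3LYP-D3(BJ)/def2-SVP to ωB97X-D/def2-SVP//B3LYP-D3(BJ)/def2-SVP, in electronic energy in the gas phase, raises the barrier, counted from the separated molecules, by 4.5 kcal/mol. For the other, going from B3LYP-D3(BJ)/def2-SVP to ωB97M-V/def2-TZVP//B3LYP-D3(BJ)/def2-SVP, in electronic energy in the gas phase, raises the barrier, counted from the separated molecules, by 5.4 kcal/mol.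

What do the barriers themselves come to? The geometry's own level yields a 5.0 kcal/mol barrier in electronic energy above the separated molecules at B3LYP-D3(BJ)/def2-SVP in the gas phase. The single point that opens the series finds a 4.2 kcal/mol barrier in electronic energy above the separated molecules at B3LYP-D3(BJ)/6-31G(d)//B3LYP-D3(BJ)/def2-SVP in the gas phase. Then comes a 7.9 kcal/mol barrier in electronic energy above the separated molecules at B3LYP-D3(BJ)/def2-TZVP//B3LYP-D3(BJ)/def2-SVP in the gas phase. The fourth entry is a 9.5 kcal/mol barrier in electronic energy above the separated molecules at M06-2X/6-31G(d)//B3LYP-D3(BJ)/def2-SVP in the gas phase. For the same saddle point the calculation also has a 9.5 kcal/mol barrier in electronic energy above the separated molecules at ωB97X-D/def2-SVP//B3LYP-D3(BJ)/def2-SVP in the gas phase. The series of barriers closes with a 10.4 kcal/mol barrier in electronic energy above the separated molecules at ωB97M-V/def2-TZVP//B3LYP-D3(BJ)/def2-SVP in the gas phase.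

What does ring closure release, level by level? The optimised structures of the two sides give a -44.3 kcal/mol reaction energy in electronic energy between the separate, relaxed molecules of the two sides at B3LYP-D3(BJ)/def2-SVP in the gas phase. The companion single points provide a -48.5 kcal/mol reaction energy in electronic energy between the separate, relaxed molecules of the two sides at B3LYP-D3(BJ)/6-31G(d)//B3LYP-D3(BJ)/def2-SVP in the gas phase and a -41.1 kcal/mol reaction energy in electronic energy between the separate, relaxed molecules of the two sides at B3LYP-D3(BJ)/def2-TZVP//B3LYP-D3(BJ)/def2-SVP in the gas phase. The next level has a -53.5 kcal/mol reaction energy in electronic energy between the separate, relaxed molecules of the two sides at M06-2X/6-31G(d)//B3LYP-D3(BJ)/def2-SVP in the gas phase. The two remaining levels furnish a -49.1 kcal/mol reaction energy in electronic energy between the separate, relaxed molecules of the two sides at ωB97X-D/def2-SVP//B3LYP-D3(BJ)/def2-SVP in the gas phase and a -51.4 kcal/mol reaction energy in electronic energy between the separate, relaxed molecules of the two sides at ωB97M-V/def2-TZVP//B3LYP-D3(BJ)/def2-SVP in the gas phase.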